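`FC(F)(F)[C@H:6]1[CH2:11][C@H:4]2[CH:1]=[CH:8][C@@H:9]1[CH:2]=[CH:3]2`

A trifluoromethyl group sits on C6 in the step `FC(F)(F)[C@H:6]1[CH2:11][C@H:4]2[CH:1]=[CH:8][C@@H:9]1[CH:2]=[CH:3]2>>FC(F)(F)[CH:6]=[CH2:11].[cH:4]1[cH:1][cH:8][cH:9][cH:2][cH:3]1`. The step drawn here, read from left to right, is a retro-Diels-Alder loss of an alkene from a bicyclooctadiene to an arene. The bicyclic skeleton of the reactant `FC(F)(F)[C@H:6]1[CH2:11][C@H:4]2[CH:1]=[CH:8][C@@H:9]1[CH:2]=[CH:3]2` has eight carbons. Its two bridgeheads are C4 and C9, each carrying one hydrogen, and three two-carbon bridges join them. Two of these bridges are the double bonds C1-C8 and C2-C3, and each of their four carbons carries one hydrogen. C1 and C3 are bonded to C4, while C8 and C2 are bonded to C9. The third bridge is saturated: C11, a methylene carbon, is bonded to C4, and C6 is bonded to C9. C6 carries one hydrogen beside the trifluoromethyl group, and this group is the one substituent on the skeleton. It stands next to the bridgehead C9, and its three fluorine atoms lie on the carbon attached to C6. C4, C6 and C9 are stereocentres as drawn, and neither product has a stereocentre.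

Two bonds break, C4-C11 and C9-C6. Both belong to the saturated bridge, one at each of its ends. C4-C11 joins a bridgehead to the methylene carbon, and C9-C6 joins the other bridgehead to the carbon bearing the trifluoromethyl group. No new bond appears between atoms that were apart in the reactant, and every other change lies in the order of a bond already present. C6-C11 rises to a double bond, which gives `FC(F)(F)[CH:6]=[CH2:11]`, with the trifluoromethyl group still on C6 and C11 now a methylene end. The remaining atoms C4, C1, C8, C9, C2 and C3 stay linked in a ring and become `[cH:4]1[cH:1][cH:8][cH:9][cH:2][cH:3]1`. Within that ring, C4-C1, C4-C3, C8-C9 and C9-C2, single bonds as drawn in the reactant, gain double-bond character. C1-C8 and C2-C3, double bonds as drawn in the reactant, give up double-bond character and become ring bonds of the arene. The arene has a ring of six carbons, and each of them keeps its one hydrogen.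

A bond's progress is the share made of its change in Wiberg bond order from end to end of the path; the energies, electronic, in the gas phase, at B3LYP-D3(BJ)/def2-SVP, count from the minimum at the reactant end of the path. 28.3 kcal/mol is the barrier, -6.9 kcal/mol the reaction energy. At the saddle point C4-C11 measures 2.06 Å (bond order 0.51) and C9-C6 measures 2.13 Å (bond order 0.45). At the saddle point the two breaking bonds have come 50% of their way on the mean; its class, 43 steps computed alike, has a median of 50%, with eight of ten from 49% to 50%: this step lies at the upper edge of that span, within a point of its end. Cut in two at their median reaction energy, -10.3 kcal/mol, these steps stand so: the more downhill half has its saddle points at a median of 49%, the other half at 50%: within a point of each other: in this class the two halves do not part; this step is of the less downhill half. Beside two other classes computed alike, from the most downhill on, each with its median reaction energy and the median of how far the bonds have come at its saddle points: a 1,3-dipolar cycloaddition of a nitrile oxide to an alkene, 1,461 steps: -34.6 kcal/mol, 26%; this step's class, 43 steps: -10.3 kcal/mol, 50%; a 1,3-shift of a silyl group from nitrogen to oxygen, 46 steps: +9.2 kcal/mol, 51%. In this step's class the bonds have come within one point of the class's median in eight of ten or more of the steps: so much to allow for on a next step of the class. At the more reliable ωB97M-V/def2-TZVP the median reaction energy for the 1,3-dipolar cycloaddition of a nitrile oxide to an alkene would be about -45 kcal/mol in place of -34.6 kcal/mol.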